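Bonds to make in `Clc1ccccc1[C:1]#[N+:3][O-:9].C[C:6]#[C:4]CO>>C[c:6]1[o:9][n:3][c:1](-c2ccccc2Cl)[c:4]1CO`: C1-C4 and O9-C6, with none to break as drawn. The step drawn here, read from left to right, is a 1,3-dipolar cycloaddition of a nitrile oxide to an alkyne. Reading the labels: C1 carries the chlorophenyl ring and is joined to N3, and N3 carries O9. On the other partner, C4 bears the hydroxymethyl group and C6 bears the methyl group. So O9, N3, C1, C4 and C6 make up the five-membered ring of the product, with each of those three groups staying on its carbon.

The saddle point and the minima on both sides were optimised at B3LYP-D3(BJ)/def2-SVP in the gas phase; every other level in these notes is a single point on those structures. At the saddle point the reacting atoms form a ring of five atoms. Open questions for later me: how high is the barrier at the geometry's own level, what is the reaction energy there, and how far do both numbers differ from level to level on these same structures?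

What follows is electronic energy at B3LYP-D3(BJ)/def2-SVP in the gas phase, with each barrier counted from the separated molecules, wherever nothing else is named. Geometry's own level first. The step has a 10.2 kcal/mol barrier at B3LYP-D3(BJ)/def2-SVP in the gas phase, in electronic energy, above the separated molecules. Over the full step the calculation gives a reaction energy of -81.9 kcal/mol at B3LYP-D3(BJ)/def2-SVP in the gas phase, in electronic energy, between the separate, relaxed molecules of the two sides.

Now the other levels, one at a time, starting with B3LYP/def2-SVP. Here the step has an 18.5 kcal/mol barrier at B3LYP/def2-SVP//B3LYP-D3(BJ)/def2-SVP in the gas phase, in electronic energy, above the separated molecules. Across the step this level gives a reaction energy of -72.7 kcal/mol at B3LYP/def2-SVP//B3LYP-D3(BJ)/def2-SVP in the gas phase, in electronic energy, between the separate, relaxed molecules of the two sides. Going from B3LYP-D3(BJ)/def2-SVP to B3LYP/def2-SVP//B3LYP-D3(BJ)/def2-SVP, in electronic energy in the gas phase, raises the barrier, counted from the separated molecules, by 8.3 kcal/mol.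

Next on that basis set comes PBE0-D3(BJ)/def2-SVP. The step has a 10.8 kcal/mol barrier at PBE0-D3(BJ)/def2-SVP//B3LYP-D3(BJ)/def2-SVP in the gas phase, in electronic energy, above the separated molecules. Beside it stands a reaction energy of -89.1 kcal/mol at PBE0-D3(BJ)/def2-SVP//B3LYP-D3(BJ)/def2-SVP in the gas phase, in electronic energy, between the separate, relaxed molecules of the two sides. Going from B3LYP-D3(BJ)/def2-SVP to PBE0-D3(BJ)/def2-SVP//B3LYP-D3(BJ)/def2-SVP, in electronic energy in the gas phase, moves the barrier, counted from the separated molecules, by 0.6 kcal/mol: the two values count as about the same.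

Now the basis set changes, with the functional of the geometry's level kept: B3LYP-D3(BJ)/def2-TZVP. This step has a 13.2 kcal/mol barrier at B3LYP-D3(BJ)/def2-TZVP//B3LYP-D3(BJ)/def2-SVP in the gas phase, in electronic energy, above the separated molecules. Beside it stands a reaction energy of -74.7 kcal/mol at B3LYP-D3(BJ)/def2-TZVP//B3LYP-D3(BJ)/def2-SVP in the gas phase, in electronic energy, between the separate, relaxed molecules of the two sides. Going from B3LYP-D3(BJ)/def2-SVP to B3LYP-D3(BJ)/def2-TZVP//B3LYP-D3(BJ)/def2-SVP, in electronic energy in the gas phase, raises the barrier, counted from the separated molecules, by 3.0 kcal/mol.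

On that same basis set, M06-2X/def2-TZVP is next. The step has an 18.0 kcal/mol barrier at M06-2X/def2-TZVP//B3LYP-D3(BJ)/def2-SVP in the gas phase, in electronic energy, above the separated molecules. Paired with it is a reaction energy of -79.9 kcal/mol at M06-2X/def2-TZVP//B3LYP-D3(BJ)/def2-SVP in the gas phase, in electronic energy, between the separate, relaxed molecules of the two sides. Going from B3LYP-D3(BJ)/def2-SVP to M06-2X/def2-TZVP//B3LYP-D3(BJ)/def2-SVP, in electronic energy in the gas phase, raises the barrier, counted from the separated molecules, by 7.8 kcal/mol.

The remaining level, ωB97X-D/6-311+G(d,p), brings a basis set of its own. The step has a 15.0 kcal/mol barrier at ωB97X-D/6-311+G(d,p)//B3LYP-D3(BJ)/def2-SVP in the gas phase, in electronic energy, above the separated molecules. Paired with it is a reaction energy of -82.9 kcal/mol at ωB97X-D/6-311+G(d,p)//B3LYP-D3(BJ)/def2-SVP in the gas phase, in electronic energy, between the separate, relaxed molecules of the two sides. Going from B3LYP-D3(BJ)/def2-SVP to ωB97X-D/6-311+G(d,p)//B3LYP-D3(BJ)/def2-SVP, in electronic energy in the gas phase, raises the barrier, counted from the separated molecules, by 4.8 kcal/mol.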